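What sits at the reacting atoms, read straight off the drawing: `[BH3-:4][NH3+:7].c1cncc([C:2](C2CC2)=[O:1])c1>>[BH2:4][NH2:7].c1cncc([C@H:2](C2CC2)[OH:1])c1`. The ketone `[O:1]=[C:2](c1cccnc1)C1CC1` carries two carbon groups on its carbonyl carbon C2: a cyclopropyl group and a pyridine ring. Each is joined to C2 through a ring carbon. The cyclopropane ring has three carbons; the pyridine ring has six atoms, five carbons and one nitrogen. In the pyridine ring, one carbon stands between the point of attachment and the ring nitrogen. O1 is the carbonyl oxygen, and its one neighbour is C2. The other molecule, `[BH3-:4][NH3+:7]`, is built on a boron joined to a nitrogen, with a formal minus charge on B4 and a formal plus charge on N7. B4 bears three hydrogens, H4 among them, and N7 bears three, H7 among them. Note to self: C2 is the carbon bonded to both rings, and B4 and N7 are the two atoms of the other molecule that are not hydrogen. As drawn, from left to right, this step is a transfer of two hydrogens from an amine borane to a carbonyl group.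

Following the labels across the arrow, H7 goes from N7 to O1, and H4 goes from B4 to C2. So two bonds form, H7-O1 and H4-C2, and two break, H7-N7 and B4-H4, all four in the same step. Each hydrogen crosses between a different pair of atoms: nitrogen to oxygen for H7, boron to carbon for H4. C2-O1 drops to a single bond. On the right, `[BH2:4][NH2:7]` is drawn with B4 and N7 still bonded to each other, each bearing two hydrogens, and the formal charges of the left side are gone. The other product, `[OH:1][C@H:2](c1cccnc1)C1CC1`, is the alcohol: O1 holds the former H7, and C2 holds O1, the former H4, the cyclopropyl group and the pyridine ring. Those are four different groups on C2, and the product is drawn with one defined configuration there. Both rings stay intact as drawn, each still attached to C2.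

Counted from the complex of the two partners, the energies are electronic, at B3LYP-D3(BJ)/def2-SVP in the gas phase; how far a bond has come is measured by the share made of its change in Wiberg bond order from end to end of the path. The step has a barrier of 15.1 kcal/mol and a reaction energy of -9.4 kcal/mol. The saddle point has H7-O1 at 1.33 Å (bond order 0.32), H4-C2 at 1.39 Å (bond order 0.41), H7-N7 at 1.17 Å (bond order 0.57) and B4-H4 at 1.37 Å (bond order 0.51). The 235 steps of its class, computed alike, have a median of 38% for how far the four forming and breaking bonds have come at the saddle point, and eight of ten lie between 34% and 40%; here it is 40% on the mean: this step lies at the upper edge of that span, within a point of its end. Cut in two at their median reaction energy, -17.5 kcal/mol, these steps part so: the more downhill half has its saddle points at a median of 36%, the other half at 39%: in this class the bonds have come less far at the saddle points of the more downhill steps; this step is of the less downhill half. Three classes computed alike, in the order of their median reaction energies, each with that median and with the median of how far the bonds have come at its saddle points: a 1,3-dipolar cycloaddition of a nitrile ylide to an imine, 35 steps: -56.2 kcal/mol, 26%; this step's class, 235 steps: -17.5 kcal/mol, 38%; a loss of dihydrogen from a five-membered ring (a 1,4-elimination across the ring), 189 steps: +10.5 kcal/mol, 47%. On a next step of this step's class allow for 4 points to either side of the class's median: eight of ten or more of its steps lie within that; less far the more downhill that next step is.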